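The 2-furyl member: `C[C:5]#[N+:9][C-:8](c1ccco1)[CH:10]=[C:3](C)[CH3:7]>>C/[CH:5]=[N:9]/[C:8](c1ccco1)=[CH:10]\[C:3](C)=[CH2:7]`. The 2-fluorophenyl member: `C[C:5]#[N+:9][C-:8](c1ccccc1F)[CH:10]=[C:3](C)[CH3:7]>>C/[CH:5]=[N:9]/[C:8](c1ccccc1F)=[CH:10]\[C:3](C)=[CH2:7]`. The two reactions shown share their class: either one, taken from left to right as drawn, is a [1,6] shift of hydrogen from a methyl group, cis to the dipole on the far carbon of the vinyl group, to the nitrile carbon of a C-vinyl nitrile ylide, giving a 2-azatriene.

The two reactions differ in one group, the ring on C8: a furan ring bonded through the carbon next to its oxygen in the 2-furyl member, and a benzene ring with fluorine on the carbon next to the point of attachment in the 2-fluorophenyl member. On the left-hand side of each reaction stands the nitrile ylide. There, C5 is the nitrile carbon and carries a methyl group, N9 bears a positive formal charge, and C8 bears a negative formal charge. C8 is joined to C10, a double bond joins C10 to C3, and C3 carries two methyl groups, one of which contains C7. On the right-hand side stands the azatriene, which bears no formal charges. The H7-C5 bond forms and the H7-C7 bond breaks. C7-C3 rises to a double bond, C10-C8 rises to a double bond, and C3-C10 drops to a single bond. The nitrile carbon and the nitrogen are triply bonded on the left-hand side and doubly bonded on the right-hand side. The changed group sits on C8 on both sides, an atom whose bond to C10 changes. C5, which gains H7, lies two bonds from C8 through N9. C7, which gives up H7, lies three bonds from C8 through C10 and C3.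

Which member has the lower, that is the more negative, reaction energy is said only for differences above 1.0 kcal/mol; reactants and products keep the structures optimised at B3LYP-D3(BJ)/def2-SVP, at whichever level their energy is computed; a reaction energy is, for both members, the difference between the reactant and the product, each at its lowest located minimum, left-hand side subtracted from right-hand side; neither the kind of energy nor the medium changes: each number is an electronic reaction energy in the gas phase. For the reaction energy at M06-2X/def2-TZVP the calculation returns -23.9 kcal/mol for the 2-furyl member and -22.8 kcal/mol for the 2-fluorophenyl member, so that the 2-furyl member lies 1.1 kcal/mol lower. At ωB97M-V/def2-TZVP, -25.2 kcal/mol is computed as the reaction energy of the 2-furyl member, -24.6 kcal/mol as that of the 2-fluorophenyl member; neither is named as the lower, since 0.6 kcal/mol is too close to call. Subtracting the 2-furyl member's reaction energy from the 2-fluorophenyl member's gives the energy of a formal exchange: the 2-fluorophenyl member's reaction forwards, the 2-furyl member's backwards. The shifts from M06-2X/def2-TZVP to ωB97M-V/def2-TZVP are -1.3 kcal/mol (the 2-furyl member) and -1.8 kcal/mol (the 2-fluorophenyl member): the difference goes from +1.1 kcal/mol to +0.6 kcal/mol, a change of 0.5 kcal/mol. For this class the count runs over 123 pairs, which draw on 113 reactions: a pair's difference changes by a median of 0.4 kcal/mol, against 1.0 kcal/mol for a reaction energy alone, both as sizes; in eight pairs out of ten the change is 0.6 kcal/mol or less; 85 pairs can be ranked at M06-2X/def2-TZVP, and at ωB97M-V/def2-TZVP the ranking is unchanged in 70, reversed in none and lost, as too close, in 15; this pair is one of the pairs counted for the class. If a pair is a new one of this class, the difference at ωB97M-V/def2-TZVP can be put equal to the one at M06-2X/def2-TZVP, a rule that is off by 0.6 kcal/mol or less eight times out of ten; in 70 of the 85 ranked pairs the lower member stays the same; one reaction energy alone shifts by 1.0 kcal/mol in the median, at least double the 0.4 kcal/mol of a difference; the accuracy of either level is not what these counts test. Carried over unchanged, this pair's difference would be off by 0.5 kcal/mol, within the 0.6 kcal/mol allowed; the ranking that can be given at M06-2X/def2-TZVP, with the 2-furyl member lower, is too close to call at ωB97M-V/def2-TZVP.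

How often such an estimate holds was counted on some computed cases of the class; for further cases it may hold less often.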